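`O[C:2](/N=N\C=[CH2:6])=[O:3]`

C2 is the carbon of a carboxyl group: it bears a hydroxyl group and the carbonyl oxygen O3, and its third neighbour is a nitrogen of a nitrogen-nitrogen double bond. The other nitrogen carries a vinyl group, whose methylene end is C6, with H6 as one of its two hydrogens. As drawn: `O[C:2](/N=N\C=[CH2:6])=[O:3]>>O[C:2]1([OH:3])N=NC=[CH:6]1`. A class here gathers steps in which the same bonds change; in this step a carbon-carbon bond forms, a hydrogen-oxygen bond forms, a carbon-hydrogen bond breaks and a carbon-oxygen double bond becomes a single bond; its fellow members are steps that start from one molecule, from two public data sets, recomputed here. The class takes in which changing bonds share an atom and leaves out all else in a structure; in size the members go up to 10 non-hydrogen atoms.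

The reactant is one open chain with C2 and C6 at its two ends, and three atoms lie between them: both nitrogens and the inner vinyl carbon. In the reactant O3 bears nothing but its double bond to C2. C2-C6 forms, and this new bond closes the ring. C6-H6 breaks and O3-H6 forms, which places H6 on O3. C2-O3 drops to a single bond. At the saddle point, C2, O3, H6 and C6 make up a ring. The product `O[C:2]1([OH:3])[CH:6]=CN=N1` is a five-membered ring. In it C2 bears two hydroxyl groups, one of them built on O3, and C6, now bonded to C2, bears a single hydrogen.

The two barriers are taken from the minimum at the reactant end of the path; one level serves throughout, B3LYP-D3(BJ)/def2-SVP in the gas phase, for geometries and harmonic frequencies too; in this class one molecule passes through the saddle point. The energy that vibrations keep at absolute zero, the zero-point energy, differs between starting point and saddle point: that difference is added to the electronic barrier. A correction of -1.8 kcal/mol leads from this step's barrier of 60.9 kcal/mol in electronic energy to 59.1 kcal/mol with zero-point energy. 96 steps counted for the class: a median correction of -3.5 kcal/mol, four in five between -4.5 kcal/mol and -2.6 kcal/mol; this step's correction lies over that range. With only the electronic barrier of a further step in hand: take off 3.5 kcal/mol, keep 1.0 kcal/mol as margin; at least four of five counted steps lay inside. Tried on this step: 60.9 kcal/mol with 3.5 kcal/mol taken off comes to 57.4 kcal/mol; the calculation gives 59.1 kcal/mol: 1.7 kcal/mol off, outside the margin.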